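How far along its path does the saddle point of this step lie, and does it go with the other steps of its kind?

Start from the bonds in `CO[C:8]1=[N:1][C@H:4](c2ccc(F)cc2)[CH2:9]1>>CO[C:8](/[N:1]=[CH:4]\c1ccc(F)cc1)=[CH2:9]`: C9-C4 breaks, C9-C8 rises to a double bond, N1-C4 rises to a double bond, and C8-N1 drops to a single bond. As drawn, from left to right, this step is a four-electron ring opening of a 1-azetine.

Now read the left side atom by atom. The reactant has a four-membered ring: going round it you meet C8, N1, C4 and C9, and C9 is bonded back to C8. The double bond of the ring is C8-N1, and the other three ring bonds are single. C8 carries a methoxy group, attached through its oxygen, and it has no hydrogen. N1 has no substituent, and its two neighbours are the ring atoms C8 and C4. C4 carries one hydrogen and a para-fluorophenyl group, and it is the stereocentre of the reactant. C9 is a methylene carbon, with two hydrogens, bonded to the ring atoms C8 and C4.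

Then read the right side. With C9-C4 gone, the four atoms form an open chain that runs C9, C8, N1, C4. C9 is now a terminal methylene group, double-bonded to C8. C8 holds the methoxy group, and N1 is double-bonded to C4. C4 holds its hydrogen and the para-fluorophenyl group, and it has ceased to be a stereocentre. The drawn product has a defined geometry at the N1-C4 double bond. The two double bonds stand at the two ends of the chain, and C8-N1 is the single bond between them.

The electron bookkeeping, as drawn, takes two pairs. The pair of C9-C4 ends up between C9 and C8, and the double-bond pair of C8-N1 ends up between N1 and C4. Each substituent stays on the atom that carries it on the left.

How far a bond has come means the share that it has made of its change in Wiberg bond order between the path's two ends; energies are electronic, at B3LYP-D3(BJ)/def2-SVP, in the gas phase, counted from the minimum at the reactant end of the path. The step has a barrier of 36.8 kcal/mol and a reaction energy of +4.3 kcal/mol. The saddle point has C9-C4 at 2.23 Å (bond order 0.49). 51%: so far the breaking bond has come at the saddle point; over 284 steps of the class, computed alike, the median is 46%, and the middle eight tenths run from 44% to 50%: this step lies at the upper edge of that span, within a point of its end. Of these steps the half with a reaction energy of -6.2 kcal/mol or under has its saddle points at a median of 45%, the other half at 47%: in this class the bonds have come less far at the saddle points of the more downhill steps; this step is of the less downhill half. Three classes, computed alike and ordered by their median reaction energies, each with that median and, behind it, the median of how far the bonds have come at its saddle points: 46 steps of the kind a 1,3-dipolar cycloaddition of a nitrile ylide to an alkyne: -91.5 kcal/mol, 16%; 36 steps of the kind a transfer of two hydrogens from an amine borane to an imine: -19.1 kcal/mol, 38%; this step's own class, 284 steps: -6.2 kcal/mol, 46%. A next step of this step's class has 4 points to allow for around the class's median: eight of ten or more of its steps keep within that; less far the more downhill that next step is.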